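`COC(=O)[C:1]1=[C:9](c2ccco2)[N:5](C)[C:3](=[O:4])[C:2]1=[O:10]>>COC(=O)[C:1](/[C:9](c1ccco1)=[N:5]/C)=[C:2]=[O:10].[C-:3]#[O+:4]`

`COC(=O)[C:1]1=[C:9](C(F)(F)F)[N:5](C)[C:3](=[O:4])[C:2]1=O>>COC(=O)[C:1](/[C:9](C(F)(F)F)=[N:5]/C)=[C:2]=O.[C-:3]#[O+:4]`

The pair shown is made of two reactions of a single class: each time, from left to right as drawn, a loss of carbon monoxide from a pyrrole-2,3-dione to an imidoylketene.

The 2-furyl member and the trifluoromethyl member both have one molecule on the left-hand side and two on the right-hand side, and their reacting atoms carry the same labels. On the left-hand side stands a five-membered ring made of C1, C2, C3, N5 and C9. C1 carries a methyl ester and N5 a methyl group, C2 and C3 are both ring carbonyl carbons, with O4 on C3, and the ring's carbon-carbon double bond joins C1 and C9. On the right-hand side stand an open chain and carbon monoxide. The carbon monoxide is made of C3 and O4. The chain holds the remaining atoms: a ketene end at C2 and C1, and an imine at C9 and N5.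

Two bonds are gone on the right-hand side, N5-C3 and C3-C2, so the ring is open and C3 has left it. N5-C9 rises to a double bond, C2-C1 rises to a double bond, C1-C9 drops to a single bond, and C3-O4 rises to a triple bond.

The one group that differs stands on C9: a 2-furyl group in the 2-furyl member, a trifluoromethyl group in the trifluoromethyl member. On the left-hand side C9 is the ring carbon between C1 and N5; on the right-hand side it is the imine carbon. The group therefore sits on an atom whose bonds change on both sides, and next to N5, one end of the broken N5-C3.

Either member's reaction energy is a difference between the separate, relaxed molecules of the two sides: right-hand side less left-hand side; two reaction energies within 1.0 kcal/mol of each other are too close to call; otherwise the more negative one is named as the lower; gas phase and electronic energy are common to the four reaction energies; structures are not part of the comparison: reactants and products are those optimised at B3LYP-D3(BJ)/def2-SVP for both levels.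

The 2-furyl member has a reaction energy of 39.2 kcal/mol at B3LYP/def2-SVP, the trifluoromethyl member one of 31.2 kcal/mol; the trifluoromethyl member's reaction energy is the lower of the two, by 8.0 kcal/mol.

The reaction energies at B3LYP-D3(BJ)/def2-SVP are 43.2 kcal/mol (the 2-furyl member) and 35.2 kcal/mol (the trifluoromethyl member): a difference of 8.0 kcal/mol, and the trifluoromethyl member lies lower.

The trifluoromethyl member's reaction energy less the 2-furyl member's equals the energy of an exchange on paper, in which the trifluoromethyl member's reaction runs forwards and the 2-furyl member's backwards.

On going from B3LYP/def2-SVP to B3LYP-D3(BJ)/def2-SVP the reaction energy of the 2-furyl member shifts by +4.0 kcal/mol, the one of the trifluoromethyl member by +4.0 kcal/mol; the difference is -8.0 kcal/mol both times: unchanged to the tenth.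

For 252 counted pairs from 158 reactions of the class, one reaction energy shifts by 4.0 kcal/mol and a pair's difference by 0.1 kcal/mol (median sizes); in eight pairs out of ten the difference changes by 0.3 kcal/mol at most; ranking is possible at B3LYP/def2-SVP for 201 pairs: at B3LYP-D3(BJ)/def2-SVP the ranking comes out the same in 194, opposite in none, too close to call in 7; the pairs counted for the class include this pair.

If a further pair from the class is to be judged, the difference at B3LYP/def2-SVP is kept as the estimate at B3LYP-D3(BJ)/def2-SVP, with 0.3 kcal/mol either way covering eight cases out of ten; in 194 of the 201 ranked pairs the lower member stays the same; a difference changes by 0.1 kcal/mol in the median, a reaction energy on its own shifts by 4.0 kcal/mol: at least twice as much; the accuracy of either level is not what these counts test.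

In this pair the difference is the same to the tenth at both settings, within the rule's 0.3 kcal/mol; at B3LYP/def2-SVP as at B3LYP-D3(BJ)/def2-SVP, the lower reaction energy belongs to the trifluoromethyl member.

How often such an estimate holds was counted on some computed cases of the class; for further cases it may hold less often.

With the geometries unchanged, a better level, ωB97M-V/def2-TZVP, gives reaction energies of +29.6 kcal/mol for the 2-furyl member and +24.4 kcal/mol for the trifluoromethyl member.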